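`CC[C:1]([CH:8]=[CH2:7])=[CH2:3].COC(=O)[CH:5]=[CH2:2]`

Let us start with the bonds. C7-C5 forms and C3-C2 forms; these are the two new bonds. Within the diene, C7-C8 drops to a single bond and C1-C3 drops to a single bond, while C8-C1 rises to a double bond. In the other molecule, C5-C2 drops to a single bond.

We write the diene as `CC[C:1]([CH:8]=[CH2:7])=[CH2:3]`, with an ethyl group on C1, and the acrylate as `COC(=O)[CH:5]=[CH2:2]`, with the methyl ester group on C5. C7 and C3 are the two methylene ends of the diene. C7 meets the carbon that bears the ester, and C3 meets the methylene end C2. The product is `CC[C:1]1=[CH:8][CH2:7][C@H:5](C(=O)OC)[CH2:2][CH2:3]1`, a cyclohexene in which the ethyl group still stands on C1 and the ester group on C5.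

At the saddle point the reacting atoms form a ring of six atoms; the diene is s-cis and the approach is exo. That saddle point, and the minima on both sides, were optimised at B3LYP-D3(BJ)/def2-SVP, and every other level is a single point on those structures.

Now we need a convention for the energies: barriers are counted from the separated molecules; unless something else is named they are given in electronic energy, in the gas phase, at B3LYP-D3(BJ)/def2-SVP.

What is open? How does the height of this one barrier depend on the level we name with it? What does a change of basis set with the same functional do, and what does a change of functional do?

We take the shifts one at a time. Keeping the functional and changing the basis set: set against B3LYP-D3(BJ)/def2-SVP, B3LYP-D3(BJ)/def2-TZVP//B3LYP-D3(BJ)/def2-SVP raises the barrier, counted from the separated molecules, by 3.4 kcal/mol, both in electronic energy in the gas phase. Next, another hybrid with that basis set: set against B3LYP-D3(BJ)/def2-SVP, PBE0-D3(BJ)/def2-TZVP//B3LYP-D3(BJ)/def2-SVP moves the barrier, counted from the separated molecules, by 0.8 kcal/mol, which counts as about the same, both in electronic energy in the gas phase. Then the two range-separated levels. For one of them, set against B3LYP-D3(BJ)/def2-SVP, ωB97M-V/def2-TZVP//B3LYP-D3(BJ)/def2-SVP raises the barrier, counted from the separated molecules, by 7.1 kcal/mol, both in electronic energy in the gas phase. For the other, set against B3LYP-D3(BJ)/def2-SVP, ωB97X-D/def2-SVP//B3LYP-D3(BJ)/def2-SVP raises the barrier, counted from the separated molecules, by 4.2 kcal/mol, both in electronic energy in the gas phase.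

With the shifts on the board, we write the barriers themselves beside them, in the same order of levels: keeping the structures of the saddle point and of the minima on both sides as B3LYP-D3(BJ)/def2-SVP gave them, the barrier in electronic energy above the separated molecules in the gas phase is 10.3 kcal/mol at B3LYP-D3(BJ)/def2-SVP, 13.7 kcal/mol at B3LYP-D3(BJ)/def2-TZVP, 11.1 kcal/mol at PBE0-D3(BJ)/def2-TZVP, 17.4 kcal/mol at ωB97M-V/def2-TZVP and 14.5 kcal/mol at ωB97X-D/def2-SVP.

How does the other side of the step look at the geometry's own level and at the other levels of our list? For the product against the two starting molecules the calculation finds a reaction energy of -46.8 kcal/mol in electronic energy between the separate, relaxed molecules of the two sides at B3LYP-D3(BJ)/def2-SVP in the gas phase. With the other basis set we have a reaction energy of -39.1 kcal/mol in electronic energy between the separate, relaxed molecules of the two sides at B3LYP-D3(BJ)/def2-TZVP//B3LYP-D3(BJ)/def2-SVP in the gas phase. The next entry on the board is a reaction energy of -50.9 kcal/mol in electronic energy between the separate, relaxed molecules of the two sides at PBE0-D3(BJ)/def2-TZVP//B3LYP-D3(BJ)/def2-SVP in the gas phase. Then we write a reaction energy of -47.0 kcal/mol in electronic energy between the separate, relaxed molecules of the two sides at ωB97M-V/def2-TZVP//B3LYP-D3(BJ)/def2-SVP in the gas phase. The list closes with a reaction energy of -54.4 kcal/mol in electronic energy between the separate, relaxed molecules of the two sides at ωB97X-D/def2-SVP//B3LYP-D3(BJ)/def2-SVP in the gas phase.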